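Read as drawn, `CC(C)O[C:2](/[CH:3]=[N:1]/C)=[CH:6]/[O:4][C:8](C)=O` carries an acetyl group on O4, and O4 stands on C6, one end of the C2-C6 double bond. C2, the neighbouring carbon, bears an isopropoxy group and is joined to C3, the carbon of an imine whose nitrogen N1 bears a methyl group. The other side of the reaction is `CC(C)O/[C:2](=[CH:3]/[N:1](C)[C:8](C)=O)[CH:6]=[O:4]`. The step drawn here, read from left to right, is a 1,5-shift of an acyl group from oxygen to nitrogen. C8, the acetyl carbon with its methyl group and carbonyl oxygen, is the atom that passes: the O4-C8 bond breaks and the N1-C8 bond forms. A chain of five atoms, O4, C6, C2, C3 and N1, links the two ends of this shift. Along the chain, C6-O4 rises to a double bond, C2-C6 drops to a single bond, C3-C2 rises to a double bond and N1-C3 drops to a single bond. In the product C6 is the carbon of an aldehyde group attached to C2, and N1 is an amide nitrogen attached to C3. Each barrier stands above the reactant at its lowest located minimum; every barrier here is an electronic energy at B3LYP-D3(BJ)/def2-SVP; the geometries are those optimised in the gas phase, and a solvent model enters by single-point energies on them. For this step the calculation gives a barrier of 14.3 kcal/mol in the gas phase and of 13.0 kcal/mol in a conductor-like polarizable continuum model of toluene: the change of medium shifts the barrier by -1.3 kcal/mol. With 155 steps of this class counted, the shift of the barrier has -0.9 kcal/mol as its median and -1.5 kcal/mol to -0.2 kcal/mol as the span of eight in ten; this step is one of the counted; it lies within that span. Where a further step of this class comes in, take 0.9 kcal/mol off the value in the gas phase, and the result estimates that step's barrier in the conductor-like model of toluene; the margin that goes with the estimate is 0.7 kcal/mol (so far does the span reach from its median); the margin speaks of the shift alone and leaves open whether the continuum model is right; at 0.7 kcal/mol the margin is over half of the median's 0.9 kcal/mol: the rule says which way the barrier shifts rather than how far. With this step's own numbers the rule reads 14.3 kcal/mol less 0.9 kcal/mol, or 13.4 kcal/mol, beside 13.0 kcal/mol computed in the conductor-like model of toluene, and that leaves 0.4 kcal/mol, inside the margin; the barrier in the gas phase, left as it is, lies 1.3 kcal/mol from the value computed in the conductor-like model of toluene.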